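Two bonds have to be made in `C=C[N:9]=[N+:6]=[N-:3].c1cncc(C[C:2]#[CH:7])c1>>C=C[n:9]1[n:6][n:3][c:2](Cc2cccnc2)[cH:7]1`: N9-C7 forms between the end of the azide that carries the vinyl group and the end carbon of the alkyne, and N3-C2 forms between the bare end of the azide and the inner carbon of the alkyne. No bond has to break outright. One molecule is vinyl azide, a chain of three nitrogens, N9, N6 and N3, drawn with double bonds along it, a formal plus charge on N6 and a formal minus charge on N3. Its vinyl group, two carbons joined by a double bond, stands on N9. The other molecule is a terminal alkyne: C7 carries a hydrogen and C2 carries a methylene group. That methylene group links to a pyridine ring, at a ring carbon separated from the ring nitrogen by one other carbon. What is new in the product is a five-membered ring of three nitrogens and two carbons, in which the triple bond C7-C2 and the double bond N6-N3 have each become ring bonds, and N3 bears no group.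

For this reaction's class there is a card (a summary in numbers, counted over reactions of one class), made from 37 reactions that we computed ourselves; as drawn, each is a 1,3-dipolar cycloaddition of an azide to an alkyne; these reactions all pair an azide with a terminal alkyne; where a reaction has more than one path, the card counts the one that bonds the substituted carbon of the alkyne to the terminal nitrogen of the azide. What changes across the card's reactions: the group on the azide's nitrogen and the group on the methylene carbon beside a terminal triple bond; apart from that they are drawn alike. The level is ωB97M-V/def2-TZVP//B3LYP-D3(BJ)/def2-SVP in the gas phase, the energies are electronic, and a barrier counts from the separated molecules. 19.4 kcal/mol is the card's median barrier, and 17.6 kcal/mol to 20.5 kcal/mol holds eight of ten of its barriers. With each member left out in turn, the median of the others misses its barrier by 0.8 kcal/mol on the mean and comes within two kcal/mol for 89% of them. The other members' median gives this reaction 19.4 kcal/mol. Computed, this reaction's barrier comes to 20.7 kcal/mol. Against the card's middle eight tenths this barrier lies over the span's upper end. The estimate is 1.3 kcal/mol too low; this miss is larger than the card's mean error, 0.8 kcal/mol. At the saddle point, for N9-C7 the card's middle eight tenths run from 2.15 Å to 2.21 Å, the card's estimate is 2.18 Å, the calculated length 2.21 Å; for N3-C2 the card's middle eight tenths run from 2.17 Å to 2.24 Å, the card's estimate is 2.20 Å, the calculated length 2.16 Å. In the calculation N9-C7 is the longer of the two forming bonds; the estimate has them equally long to within 0.03 Å.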